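`C[N+:1](=[CH2:7])[CH2-:6].Clc1cccc([C:8]#[CH:4])c1`

Which of C7-C4, C6-C8, C7-N1 and C4-C8 have to be made, and which have to be broken, in `C[N+:1](=[CH2:7])[CH2-:6].Clc1cccc([C:8]#[CH:4])c1>>C[N:1]1[CH2:7][CH:4]=[C:8](c2cccc(Cl)c2)[CH2:6]1`?

The step drawn here, read from left to right, is a 1,3-dipolar cycloaddition of an azomethine ylide to an alkyne.

What are the two molecules on the left? `[CH2:7]=[N+:1]([CH2-:6])C` is the ylide. N1 carries a methyl group, a formal positive charge, a double bond to C7 and a single bond to C6, and C6 carries the formal negative charge. `[CH:4]#[C:8]c1cccc(Cl)c1` is a terminal alkyne, with C4 and C8 joined by a triple bond, on a benzene ring that has a chlorine meta to the alkyne.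

What sits at the four carbons that react? C7 and C6 are methylene ends, each with two hydrogens. C4 bears one hydrogen, and C8 bears the chlorinated benzene ring.

Which bonds are new on the right? C7-C4 forms, and C6-C8 forms.

Which bonds are gone? As drawn, no pair of atoms loses its bond altogether. C7-N1 drops to a single bond, and C4-C8 is drawn as a double bond on the right.

What is the molecule on the right? `C[N:1]1[CH2:7][CH:4]=[C:8](c2cccc(Cl)c2)[CH2:6]1` is a five-membered ring of N1, C7, C4, C8 and C6, and it carries no formal charge.

The energies are electronic, in the gas phase; both levels are run on one set of geometries, from B3LYP-D3(BJ)/def2-SVP; a reaction energy is the difference between the separate, relaxed molecules of the two sides.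

At B3LYP/def2-SVP this step's reaction energy is -80.1 kcal/mol; at B3LYP-D3(BJ)/def2-SVP it is -86.7 kcal/mol, a shift of -6.6 kcal/mol.

Over 482 counted steps of this class, the median shift is -7.4 kcal/mol and eight of ten fall between -9.2 kcal/mol and -6.0 kcal/mol; among those counted, this step lies inside that span.

For a further step in this class, the reaction energy at B3LYP-D3(BJ)/def2-SVP is estimated as the one at B3LYP/def2-SVP less 7.4 kcal/mol, give or take 1.8 kcal/mol, as far as that span reaches from the median; it is the shift's spread that the margin measures: how near either level comes to the true value is another matter.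

This step by the rule: -80.1 kcal/mol less 7.4 kcal/mol comes to -87.5 kcal/mol; the value computed at B3LYP-D3(BJ)/def2-SVP is -86.7 kcal/mol; 0.8 kcal/mol apart, inside the margin.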